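The bond that has to be broken in `CC(=O)O[C:6]1=[CH:7][CH2:4][S:3][CH:5]=[CH:8]1>>CC(=O)O/[C:6]([CH:7]=[CH2:4])=[CH:8]/[CH:5]=[S:3]` is S3-C4, and the double bonds to be made are S3-C5, C4-C7 and C6-C8. The step drawn here, read from left to right, is a six-electron ring opening of a 2H-thiopyran, in which the bond from sulfur to the saturated ring carbon breaks, to an open-chain thiocarbonyl compound with a cis middle double bond. The reactant `CC(=O)O[C:6]1=[CH:7][CH2:4][S:3][CH:5]=[CH:8]1` is a six-membered ring running S3, C4, C7, C6, C8, C5 and back to S3, with its two double bonds drawn at C7-C6 and C8-C5. C4 is the saturated ring carbon and bears two hydrogens. C6 bears the acetoxy group through its ester oxygen, while C7, C8 and C5 bear one hydrogen each. S3 carries nothing beyond its two ring bonds. On the way to the product, C7-C6 drops to a single bond and C8-C5 drops to a single bond. In the product `[CH2:4]=[CH:7]/[C:6](=[CH:8]\[CH:5]=[S:3])OC(C)=O`, S3 is a terminal thiocarbonyl sulfur on C5, C4 is a terminal methylene end, and C6 bears the acetoxy group and the vinyl group made of C7 and C4. Geometries from B3LYP-D3(BJ)/def2-SVP; on them electronic energies in the gas phase, barriers from the reactant at its lowest located minimum. 22.1 kcal/mol at B3LYP-D3(BJ)/def2-SVP, 22.3 kcal/mol at B3LYP-D3(BJ)/def2-TZVP: this step's barrier moves by +0.2 kcal/mol between the two. In its class the 290 steps computed alike have a median move of +0.3 kcal/mol; eight of ten of those steps lie between +0.1 kcal/mol and +0.7 kcal/mol: this step lies inside that span. In the median the class hardly moves, by +0.3 kcal/mol: what matters is the allowance; on a next step computed alike the B3LYP-D3(BJ)/def2-SVP barrier and the class's median together estimate the barrier that B3LYP-D3(BJ)/def2-TZVP would give, allowance 0.4 kcal/mol: it held in eight of ten or more of these steps. Left as they are, this step's two barriers are 0.2 kcal/mol apart; adding the median gives 22.4 kcal/mol and leaves 0.1 kcal/mol: within the allowance. This step is itself among the 290 steps counted. With the geometries unchanged, a better level, ωB97M-V/def2-TZVP, gives this step a barrier of 29.6 kcal/mol.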